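`CC[C:5](=[O:2])/[CH:7]=[C:6](/C)[O:9][C:1](=O)c1ccc(Cl)cc1>>CC/[C:5]([O:2][C:1](=O)c1ccc(Cl)cc1)=[CH:7]/[C:6](C)=[O:9]`

`CC[C:5](=[O:2])/[CH:7]=[C:6](/C)[O:9][C:1](=O)c1c(F)c(F)c(F)c(F)c1F>>CC/[C:5]([O:2][C:1](=O)c1c(F)c(F)c(F)c(F)c1F)=[CH:7]/[C:6](C)=[O:9]`

Read from left to right, both reactions drawn here are of one class: each is a 1,5-shift of an acyl group between the two oxygens of an enol ester of a 1,3-dicarbonyl compound.

The same skeleton reacts in the 4-chlorophenyl member and in the pentafluorophenyl member. Each reactant is an enol ester: an ethyl ketone, with C5 as its carbonyl carbon and O2 as its carbonyl oxygen, is joined through C5 to the vinylic carbon C7, and C7 is double-bonded to C6. C6 carries a methyl group and the ester oxygen O9, and O9 is bonded to C1, the carbonyl carbon of the acyl group. In both reactions the O2-C1 bond forms and the O9-C1 bond breaks. In the same step C5-C7 rises to a double bond, C6-O9 rises to a double bond, O2-C5 drops to a single bond, and C7-C6 drops to a single bond. C1 keeps its own carbonyl oxygen and its aryl ring. The one group that is changed stands directly on C1, an atom that gains one bond and loses another: in the 4-chlorophenyl member it is a benzene ring with chlorine opposite the point of attachment, and in the pentafluorophenyl member it is a benzene ring with fluorine on each of its five remaining carbons. Each product is again an enol ester: the acyl group stands on O2, and O9 is the carbonyl oxygen of a methyl ketone.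

Gaps of 1.0 kcal/mol or less are left uncalled; the barriers are given in electronic energy, all of them at B3LYP-D3(BJ)/def2-SVP; the energies in both media rest on the geometries optimised in the gas phase; the two barriers have the same kind of zero: the reactant at its lowest located minimum.

In the gas phase the calculation gives 15.4 kcal/mol for the 4-chlorophenyl member and 12.9 kcal/mol for the pentafluorophenyl member; the pentafluorophenyl member's is the lower by 2.5 kcal/mol.

The 4-chlorophenyl member's barrier stands at 15.4 kcal/mol and the pentafluorophenyl member's at 12.7 kcal/mol in a conductor-like polarizable continuum model of toluene; between the two lies a gap of 2.7 kcal/mol, the pentafluorophenyl member being the lower.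

The barriers move by 0.0 kcal/mol for the 4-chlorophenyl member and by -0.2 kcal/mol for the pentafluorophenyl member between the gas phase and the conductor-like model of toluene; the gap, the pentafluorophenyl member's barrier less the 4-chlorophenyl member's, goes from -2.5 kcal/mol to -2.7 kcal/mol: a move of 0.2 kcal/mol.

Across 311 counted pairs of 235 reactions in this class, a barrier's move has a median size of 0.3 kcal/mol, a gap's move one of 0.2 kcal/mol, and eight of ten gaps move by no more than 0.5 kcal/mol; the order that is called in the gas phase, in 175 pairs, stands in the conductor-like model of toluene in 158, is turned round in none and is too close to call in 17; this pair is one of those counted.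

For a further pair of this class, the gap in the conductor-like model of toluene is usually found within 0.5 kcal/mol of the gap in the gas phase; against a gap's 0.2 kcal/mol, a barrier's own median move is 0.3 kcal/mol: more, but not twice as much; how true the continuum model is lies outside these numbers.

With 0.2 kcal/mol, the move of this pair's gap lies within the allowance of 0.5 kcal/mol; the order of the two holds, with the pentafluorophenyl member the lower in the gas phase as in the conductor-like model of toluene.

How often such an estimate holds was counted on some computed cases of the class; for further cases it may hold less often.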